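Groups at the reacting atoms, straight from the drawing: `O=C1CC[N+:5](=[CH2:1])[N-:3]1.C[C:4]#[C:9]C=O>>C[C:4]1=[C:9](C=O)[CH2:1][N:5]2CCC(=O)[N:3]21`. On the left, `O=C1CC[N+:5](=[CH2:1])[N-:3]1` has a methylene end, C1, double-bonded to N5, and N5 carries the formal plus charge as a member of a five-membered ring. N3, its ring neighbour, carries the formal minus charge and has the ring carbonyl group next to it. The partner `C[C:4]#[C:9]C=O` is an alkyne with a methyl group on C4 and an aldehyde group on C9.

The step drawn here, read from left to right, is a 1,3-dipolar cycloaddition of an azomethine imine to an alkyne.

On the right stands one neutral molecule, `C[C:4]1=[C:9](C=O)[CH2:1][N:5]2CCC(=O)[N:3]21`, with no formal charges left. C1-C9 forms, and C1 is now a methylene group between N5 and C9. N3-C4 forms, and N3 now has three bonds: to N5, to the carbonyl carbon and to C4. C1-N5 drops to a single bond. The triple bond C4-C9 of the alkyne is drawn as a double bond on the product side. The carbon with the aldehyde group is the one bonded to the methylene carbon, and the carbon with the methyl group is the one bonded to N3. The new ring has five atoms, C1, N5, N3, C4 and C9, and it shares both nitrogens with the old five-membered ring.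

The two levels differ in how the energy is computed, not in the structures: the geometries are those of B3LYP-D3(BJ)/def2-SVP; electronic energies in the gas phase are used throughout; each reaction energy is taken between the separate, relaxed molecules of the two sides. From B3LYP/def2-SVP to B3LYP-D3(BJ)/def2-SVP this step's reaction energy goes from -61.3 kcal/mol to -69.3 kcal/mol; the shift is -8.0 kcal/mol. Within the class, over 448 counted steps, the same change of level shifts the reaction energy by -8.1 kcal/mol in the median, by -9.6 kcal/mol to -6.9 kcal/mol in eight of ten; this step, one of those counted, lies inside that span. On a further step of the class, take 8.1 kcal/mol off its reaction energy at B3LYP/def2-SVP to estimate the one at B3LYP-D3(BJ)/def2-SVP, with a margin of 1.5 kcal/mol (how far that span reaches from its median); the margin is on the shift between the two levels alone, not on how accurate either level is. This step by the rule: -61.3 kcal/mol less 8.1 kcal/mol comes to -69.4 kcal/mol, against -69.3 kcal/mol at B3LYP-D3(BJ)/def2-SVP; the difference, 0.1 kcal/mol, is inside the margin; taken over unchanged, the value at B3LYP/def2-SVP would lie 8.0 kcal/mol from the one at B3LYP-D3(BJ)/def2-SVP.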